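`CC[S@@:7]([CH2:4][CH3:1])=[N:8]C(=O)C(F)F`

A: Start with the groups. S7 carries two ethyl groups and is double-bonded to N8, and N8 carries a carbonyl group whose carbon bears a difluoromethyl group. The step as drawn is `CC[S@@:7]([CH2:4][CH3:1])=[N:8]C(=O)C(F)F>>[CH2:1]=[CH2:4].CC[S:7][NH:8]C(=O)C(F)F`.

B: Which of the two ethyl groups takes part?

A: The one made of C4, bonded to S7, and C1, its methyl end, which holds H1. The other ethyl group stays on S7 from one side of the arrow to the other, and the acyl group stays on N8.

B: Then read off the bonds.

A: H1-N8 forms, H1-C1 breaks and C4-S7 breaks, while C1-C4 rises to a double bond and S7-N8 drops to a single bond. The two carbons leave as ethene. Sulfur and nitrogen remain joined in the other product, which has the former H1 on N8.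

A: As drawn, from left to right, this step is a syn elimination of a sulfilimine over five centres, the nitrogen taking the beta hydrogen, giving an alkene and a sulfenamide.

B: Where do the structures of the path come from?

A: The saddle point and the minima on both sides were optimised at B3LYP-D3(BJ)/def2-SVP. Every other level here is a single point on those geometries.

B: Two questions stay open, then. How high is the barrier at that level, and what number does each other level give for this same saddle point?

A: For the energies, what follows is electronic energy at B3LYP-D3(BJ)/def2-SVP in the gas phase, with each barrier counted from the reactant at its lowest located minimum, wherever nothing else is named. The calculation gives a barrier of 23.1 kcal/mol above the reactant at its lowest located minimum, in electronic energy at B3LYP-D3(BJ)/def2-SVP in the gas phase.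

B: And the step as a whole?

A: It comes out with a reaction energy of -1.3 kcal/mol between the separate, relaxed molecules of the two sides, in electronic energy at B3LYP-D3(BJ)/def2-SVP in the gas phase.

B: Keep the basis set and take B3LYP/def2-SVP. What stands there?

A: That single point yields a barrier of 23.1 kcal/mol above the reactant at its lowest located minimum, in electronic energy at B3LYP/def2-SVP//B3LYP-D3(BJ)/def2-SVP in the gas phase. Beside it stands a reaction energy of -6.6 kcal/mol between the separate, relaxed molecules of the two sides, in electronic energy at B3LYP/def2-SVP//B3LYP-D3(BJ)/def2-SVP in the gas phase.

B: What does the dispersion term do to the barrier?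

A: At B3LYP-D3(BJ)/def2-SVP, in electronic energy, the D3(BJ) dispersion term moves the barrier, counted from the reactant at its lowest located minimum, by 0.0 kcal/mol: the two values count as about the same.

B: Now the other basis set, with B3LYP-D3(BJ)/def2-TZVP. What comes out for the saddle point?

A: This single point yields a barrier of 29.1 kcal/mol above the reactant at its lowest located minimum, in electronic energy at B3LYP-D3(BJ)/def2-TZVP//B3LYP-D3(BJ)/def2-SVP in the gas phase. With B3LYP-D3(BJ)/def2-SVP as the reference, B3LYP-D3(BJ)/def2-TZVP//B3LYP-D3(BJ)/def2-SVP gives a barrier, counted from the reactant at its lowest located minimum, that is 6.0 kcal/mol higher, in electronic energy in the gas phase. For the step as a whole it has a reaction energy of 3.3 kcal/mol between the separate, relaxed molecules of the two sides, in electronic energy at B3LYP-D3(BJ)/def2-TZVP//B3LYP-D3(BJ)/def2-SVP in the gas phase.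

B: That leaves M06-2X/def2-TZVP. What stands there, for the barrier and for the step?

A: On the same geometries we have a barrier of 34.2 kcal/mol above the reactant at its lowest located minimum, in electronic energy at M06-2X/def2-TZVP//B3LYP-D3(BJ)/def2-SVP in the gas phase. With B3LYP-D3(BJ)/def2-SVP as the reference, M06-2X/def2-TZVP//B3LYP-D3(BJ)/def2-SVP gives a barrier, counted from the reactant at its lowest located minimum, that is 11.1 kcal/mol higher, in electronic energy in the gas phase. Across the step this single point has a reaction energy of 3.2 kcal/mol between the separate, relaxed molecules of the two sides, in electronic energy at M06-2X/def2-TZVP//B3LYP-D3(BJ)/def2-SVP in the gas phase.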